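On seeing `NC1=[CH:7][N:9]=[N:6][C:4](=O)C1` drawn beside `NC1=[CH:7][C:4](=O)C1` and `[N:6]#[N:9]`, the forecaster thought of a dinitrogen extrusion that is coupled to a ring contraction. The drawn structures say this much. The reactant is a six-membered ring in which C4, the carbonyl carbon, is bonded to N6, and C7, the ring carbon next to the amino-bearing carbon, is bonded to N9. C4-N6 breaks, C7-N9 breaks, and C4-C7 forms, so a four-membered ring remains and the two nitrogen atoms leave as one molecule.

The forecaster reasoned that the two carbons would have to swing toward each other to close the small ring. It reasoned that the transition state could therefore not profit from a smoothly delocalised cyclic array of electrons, and that the barrier should be high in spite of the pull of the departing dinitrogen. The forecaster argued that the two breaking bonds should differ. Stretching the acyl-nitrogen bond C4-N6 was thought to leave a relatively stabilised acyl-like centre, so this bond was expected to be greatly elongated at the saddle point. The forecaster judged the vinyl-nitrogen bond C7-N9 to be the stronger of the two, and it expected this bond to resist stretching. The forecaster concluded that the heavy-atom reorganisation would put the transition state in the middle of the path.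

The optimised saddle point is one in which the reacting atoms form a ring of four atoms, and it carries a single imaginary frequency of 833i cm-1. Geometry comes first, starting at the carbonyl end. From C4-N6 measuring 1.42 Å at the reactant end of the path, the structure passes to C4-N6 measuring 1.79 Å at the transition state. For this acyl-nitrogen distance, the forecast of 2.15 Å for C4-N6 came out 0.36 Å too long. At the vinyl end the reference is C7-N9 measuring 1.38 Å at the reactant end of the path, and the saddle point shows C7-N9 measuring 2.00 Å at the transition state. The forecast of 1.70 Å for C7-N9 came out 0.30 Å too short. Set side by side, C4-N6 at the transition state, 1.79 Å, is shorter than C7-N9, 2.00 Å. The closing contact appears as C4-C7 measuring 2.13 Å at the transition state, to be read against C4-C7 measuring 1.46 Å at the product end of the path.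

How far each bond has come is a matter of bond orders, and a convention is needed: by bond order is meant the Wiberg bond order in the IAO basis, by charge the IAO charge, at B3LYP-D3(BJ)/def2-SVP. In these terms C4-N6 has made 55% of its change in bond order at the transition state, C7-N9 has made 66% of its change in bond order and C4-C7 has made 33% of its change in bond order. The calculation adds that at the transition state, C4-C7 is less advanced than C7-N9. Over the whole set, the three forming and breaking bonds have made 51% of their change in bond order on average at the transition state. Concerning the place of the saddle point on the path, the blind forecast that the transition state would be central holds: the saddle point is central.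

The energies remain, and their convention is stated once: what follows is electronic energy at ωB97M-V/def2-TZVP on geometries from B3LYP-D3(BJ)/def2-SVP in the gas phase wherever nothing else is named, with each barrier counted from the minimum at the reactant end of the path. The step ends with a reaction energy of -38.3 kcal/mol in electronic energy between the minima at the two ends of the path at ωB97M-V/def2-TZVP//B3LYP-D3(BJ)/def2-SVP in the gas phase. Two further functionals were applied to the same geometries, giving a 70.3 kcal/mol barrier in electronic energy above the minimum at the reactant end of the path at B3LYP-D3(BJ)/def2-SVP in the gas phase and a 70.0 kcal/mol barrier in electronic energy above the minimum at the reactant end of the path at M06-2X/def2-TZVP//B3LYP-D3(BJ)/def2-SVP in the gas phase. The reference method yields a 68.6 kcal/mol barrier in electronic energy above the minimum at the reactant end of the path at ωB97M-V/def2-TZVP//B3LYP-D3(BJ)/def2-SVP in the gas phase. As to the height of the climb, the blind forecast of 42.0 kcal/mol for the barrier in electronic energy above the minimum at the reactant end of the path at ωB97M-V/def2-TZVP//B3LYP-D3(BJ)/def2-SVP in the gas phase came out 26.6 kcal/mol too low.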